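`CO[C:1](C)=[C:6]=O.C1CC1[CH:3]=[O:2]`

Two bonds form, C1-C3 and C6-O2, while C1-C6 drops to a single bond and C3-O2 drops to a single bond. The whole change is written `CO[C:1](C)=[C:6]=O.C1CC1[CH:3]=[O:2]>>CO[C@:1]1(C)[C:6](=O)[O:2][C@@H:3]1C1CC1`. One partner is the ketene `CO[C:1](C)=[C:6]=O`, plain form `COC(C)=C=O`. Its end carbon C1 carries a methoxy group and a methyl group and is double-bonded to C6. C6 carries no group of its own; its only other neighbour is the terminal oxygen, joined to it by a second double bond. The other partner is the aldehyde `C1CC1[CH:3]=[O:2]`, plain form `O=CC1CC1`. Its carbonyl carbon C3 is double-bonded to O2 and carries one hydrogen atom and a cyclopropyl group. That group is a three-membered carbon ring, attached through one of its ring carbons. The product is `CO[C@:1]1(C)[C:6](=O)[O:2][C@@H:3]1C1CC1`, plain form `CO[C@]1(C)C(=O)O[C@@H]1C1CC1`, a cyclic ester. Its ring has four members. Going round it, one meets C1, C6, O2 and C3, and C3 is bonded back to C1. C6 is now the carbonyl carbon of the ester and keeps the terminal oxygen of the ketene as its carbonyl oxygen outside the ring. O2, once the aldehyde oxygen, is now the ring oxygen and links C6 to C3. C1 keeps its methoxy and methyl groups and now has four neighbours: the methoxy oxygen, the methyl carbon, C6 and C3. C3 keeps its hydrogen atom and its cyclopropyl group, whose ring stays intact as drawn. The cyclopropyl group and the methoxy and methyl groups therefore end up on adjacent ring atoms. C1 and C3 are both stereocentres in the product, which is drawn as one stereoisomer. A card of this reaction's class is counted over 32 reactions that we have computed ourselves, each with a path that joins its two ends; each is, as drawn, a [2+2] cycloaddition of a ketene with a carbonyl compound to a beta-lactone; all of them pair a disubstituted ketene with an aliphatic aldehyde, and vary in the second group, beside methyl, on the ketene's end carbon and in the group on the aldehyde's carbonyl carbon. Energies are electronic energies at ωB97M-V/def2-TZVP//B3LYP-D3(BJ)/def2-SVP in the gas phase; a barrier counts from the separated molecules. From 16.3 kcal/mol to 26.7 kcal/mol run the middle eight tenths of the card's barriers; the median of all is 22.8 kcal/mol. How far such an estimate carries, the members show: left out in turn and given the median of the others, they are missed by 3.5 kcal/mol on the mean; for 25% of them the estimate lies within two kcal/mol. The card's estimate for this reaction, made without it, comes to 22.9 kcal/mol. Calculated, the barrier is 16.8 kcal/mol. Among the card's barriers this one lies inside the span that holds eight of ten. The estimate missed by 6.1 kcal/mol, too high; that is larger than the card's mean error of 3.5 kcal/mol. At the saddle point, for C1-C3 eight of ten of the card's reactions have 2.13 Å to 2.56 Å, the card estimates 2.35 Å, and the calculation gives 2.43 Å; for C6-O2 eight of ten of the card's reactions have 1.66 Å to 2.14 Å, the card estimates 1.84 Å, and the calculation gives 1.87 Å. The saddle point is early, judged by how far the bond changes have come.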